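Which bonds have to be made and which broken at the labelled atoms of `[cH:8]1[cH:1][n:5][n:6][cH:4][n:9]1.FC(F)(F)[CH:11]=[CH2:2]>>FC(F)(F)[C@H:11]1[C@@H:1]2[CH:8]=[N:9][C@@H:4]([N:6]=[N:5]2)[CH2:2]1`?

The step drawn here, read from left to right, is a Diels-Alder reaction of an azine with an alkene.

C1-C11 and C4-C2 are the two bonds to be made, and no bond breaks. The left side holds two molecules. One is a six-membered ring of three carbons and three nitrogens, with the atoms in the order C8, C1, N5, N6, C4 and N9 and one hydrogen on each carbon. The other is an alkene whose C11 carries a hydrogen and a trifluoromethyl group, and whose C2 is a methylene end. The ring carbon C1, bonded to C8 and N5, takes C11 as a new partner. The ring carbon C4, bonded to N6 and N9, takes C2. C11-C2, C1-N5, N6-C4, C8-C1 and C4-N9 each drop to a single bond, and N5-N6 and C8-N9 each rise to a double bond. The right side holds one bicyclic molecule. Its bridgeheads are C1 and C4, each with one hydrogen, and three bridges of two atoms each link them: N5 and N6, C8 and N9, C11 and C2. The product is drawn with a defined configuration at C1, C4 and C11.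

One set of geometries, optimised at B3LYP-D3(BJ)/def2-SVP, serves both levels; each reaction energy is taken between the separate, relaxed molecules of the two sides; the energies are electronic, in the gas phase.

The reaction energy of this step is -9.1 kcal/mol at B3LYP/def2-SVP, -17.1 kcal/mol at B3LYP-D3(BJ)/def2-SVP; the shift is -8.0 kcal/mol.

Among the 586 steps counted for this class, the median shift is -10.4 kcal/mol, with eight of ten between -12.3 kcal/mol and -8.6 kcal/mol; this step, one of those counted, lies over that span.

With a further step of this class in hand, the class's rule gives its reaction energy at B3LYP-D3(BJ)/def2-SVP as the one at B3LYP/def2-SVP less 10.4 kcal/mol; the margin is 1.9 kcal/mol, as far as that span reaches from the median; what the margin covers is the shift's spread among the counted steps, not the error of either level.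

On this step: -9.1 kcal/mol less 10.4 kcal/mol gives -19.5 kcal/mol, where B3LYP-D3(BJ)/def2-SVP gives -17.1 kcal/mol; the difference, 2.4 kcal/mol, is outside the margin.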